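Look at the step as drawn, `CC(=O)O[C:4]([CH2:3][O:9][CH:6]=[CH2:2])=[CH2:7]>>CC(=O)O[C:4](=[CH2:3])[CH2:7][CH2:2][CH:6]=[O:9]`, and start with the groups that sit on or next to the reacting atoms. As drawn, from left to right, this step is a Claisen-type [3,3]-sigmatropic rearrangement of an allyl vinyl or allyl aryl ether, sulfide or amine. What do you find on the left? You find one molecule, `[CH2:2]=[CH:6][O:9][CH2:3][C:4](=[CH2:7])OC(C)=O`, with two carbon-carbon double bonds and an ether oxygen, O9, between them. On one side, O9 carries a vinyl group: C6 bears one hydrogen and is double-bonded to the methylene end C2. On the other side, O9 is bonded to C3, a methylene carbon, and C3 is bonded to C4. What sits on C4? It is double-bonded to a second methylene end, C7, and it carries an acetate group through the ester oxygen. The atoms of that acetate group take no part in the bonds that change. No other reacting atom bears a substituent: C2, C3 and C7 carry two hydrogens each, and C6 carries one.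

Now, which bonds change? One bond forms: C2-C7, between the two methylene ends. One bond breaks: O9-C3. C6-O9 rises to a double bond, and so does C3-C4. C2-C6 drops to a single bond, and so does C4-C7. At the saddle point, the reacting atoms form a ring of six atoms, in the shape of a boat. And what is new in the product, `[CH2:3]=[C:4]([CH2:7][CH2:2][CH:6]=[O:9])OC(C)=O`? The new carbon-carbon bond joins C2 to C7, C6 is now an aldehyde carbon, and C3 is now the methylene end on C4, which keeps its acetate group.

Gas phase, electronic energies, barriers from the reactant at its lowest located minimum; the geometries come from B3LYP-D3(BJ)/def2-SVP. 34.5 kcal/mol at B3LYP/def2-SVP, 32.1 kcal/mol at B3LYP-D3(BJ)/def2-SVP: this step's barrier moves by -2.4 kcal/mol between the two. Of its class 2,091 steps are computed alike: for them that move has a median of -3.3 kcal/mol, and eight of ten lie between -5.2 kcal/mol and -1.6 kcal/mol: this step lies inside that span. Add the class's median to a barrier at B3LYP/def2-SVP: in eight of ten or more of these steps the sum lay within 1.9 kcal/mol of the barrier at B3LYP-D3(BJ)/def2-SVP; on a next step of the class allow for as much. Tried on this step: 31.2 kcal/mol expected, 32.1 kcal/mol found at B3LYP-D3(BJ)/def2-SVP: off by 0.9 kcal/mol, inside the allowance.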